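You are looking over the shoulder of a forecaster who had the structures, the bonds that change, the level of theory and the medium, and who had no number from any calculation. Here is the drawing it worked from: `CC(C)/[CH:5]=[S+:7]/[O-:1].C1COC(C[C:9]#[CH:4])O1>>CC(C)[C@@H:5]1[S:7][O:1][C:9](CC2OCCO2)=[CH:4]1`. As drawn, from left to right, this step is a 1,3-dipolar cycloaddition of a sulfine (a thiocarbonyl oxide) to an alkyne. Partner A is `CC(C)/[CH:5]=[S+:7]/[O-:1]`, which bears O1, C5 and S7, and partner B is `[CH:4]#[C:9]CC1OCCO1`, which bears C4 and C9.

What can you read off the drawing yourself? In partner A, C5 carries the isopropyl group and a double bond to S7, and S7 is bonded to O1. The formal positive charge sits on S7 and the formal negative charge on O1. In partner B, C4 is the terminal alkyne carbon with its hydrogen. C9 is the internal alkyne carbon, and it bears a methylene link to the dioxolane ring. Two bonds form, C5-C4 and O1-C9. C5-S7 drops to a single bond. C4-C9 ends as a double bond. The product, `CC(C)[C@H]1C=C(CC2OCCO2)OS1`, holds a five-membered ring.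

How high would the barrier be, judged from structures alone? The forecaster thought an alkyne with no activating group should be a sluggish partner. It reasoned that the high reactivity of a sulfine should moderate the barrier. And the two new bonds at the transition state? The forecaster reasoned that the carbon end of the dipole should be the more reactive terminus. It expected C5-C4 to be more advanced than O1-C9 because oxygen bonds should form later. The forecaster pictured a strongly exothermic ring closure. It concluded that the transition state would be central.

Now to the calculation. The path has a single stage. Take the carbon-carbon contact first: the optimised structure has C5-C4 measuring 2.12 Å at the transition state. The forecast of 2.20 Å for C5-C4 is 0.08 Å longer than the calculated value and counts as a hit. And the oxygen end? There you find O1-C9 measuring 2.35 Å, and the forecast of 2.40 Å for O1-C9 is 0.05 Å longer than the calculated value and counts as a hit. For scale, the path ends with C5-C4 measuring 1.51 Å at the product end of the path and O1-C9 measuring 1.37 Å.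

How far have the two bonds come? By bond order is meant the Wiberg bond order in the IAO basis, by charge the IAO charge, at B3LYP-D3(BJ)/def2-SVP. The saddle point carries a bond order of 0.39 for C5-C4 at the transition state and a bond order of 0.23 for O1-C9. C5-C4 stands at 38% of its change in bond order, and O1-C9 stands at 21% of its change in bond order. The computed path has a synchronicity of 0.72 at the transition state. On average the two forming bonds stand at 30% of their change in bond order at the transition state. The blind forecast that the transition state would be central does not hold: this is an early transition state.

Where does the charge go? Partner B has given up 0.07 e of charge at the transition state, and partner A has taken up 0.07 e of charge at the transition state.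

Now the energies. Unless something else is named, an energy here is an electronic energy with zero-point energy at ωB97M-V/def2-TZVP on geometries from B3LYP-D3(BJ)/def2-SVP in the gas phase, and a barrier is counted from the separated molecules. Begin with the frontier orbitals: the gap from the HOMO of partner A to the LUMO of partner B at B3LYP-D3(BJ)/def2-SVP, 7.7 eV, is larger than the gap from the HOMO of partner B to the LUMO of partner A at B3LYP-D3(BJ)/def2-SVP, 5.1 eV. What does it cost to bend the two molecules into shape? The electronic distortion energy of partner A at B3LYP-D3(BJ)/def2-SVP in the gas phase, 13.3 kcal/mol, is larger than that of partner B, 9.5 kcal/mol. Against that stands an electronic interaction energy of -14.0 kcal/mol between the two distorted partners at the transition state at B3LYP-D3(BJ)/def2-SVP in the gas phase. The 13.3 kcal/mol of electronic energy to distort partner A, the 9.5 kcal/mol of electronic energy to distort partner B and the electronic interaction energy of -14.0 kcal/mol between them add up to the barrier of 8.8 kcal/mol in electronic energy above the separated molecules at B3LYP-D3(BJ)/def2-SVP in the gas phase. For the whole step, from one side of the drawing to the other, the calculation arrives at a reaction energy in electronic energy with zero-point energy between the separate, relaxed molecules of the two sides at ωB97M-V/def2-TZVP//B3LYP-D3(BJ)/def2-SVP in the gas phase that comes to -51.1 kcal/mol.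

How high is the climb, then? The computed answer is a barrier in electronic energy with zero-point energy above the separated molecules at ωB97M-V/def2-TZVP//B3LYP-D3(BJ)/def2-SVP in the gas phase that comes to 20.7 kcal/mol. The blind forecast of 23.0 kcal/mol for the barrier in electronic energy with zero-point energy above the separated molecules at ωB97M-V/def2-TZVP//B3LYP-D3(BJ)/def2-SVP in the gas phase lies 2.3 kcal/mol over the calculated value.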